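The bonds to break in `CN(C)C(=O)[C@:8]12[CH:9]=[CH:2][C@H:7]([CH:4]=[CH:6]1)[CH2:11][CH2:10]2>>CN(C)C(=O)[c:8]1[cH:9][cH:2][cH:7][cH:4][cH:6]1.[CH2:11]=[CH2:10]` are C8-C10 and C7-C11; every other change is a change of order between atoms already joined.

As drawn, from left to right, this step is a retro-Diels-Alder loss of an alkene from a bicyclooctadiene to an arene.

Start with the reactant. It is a cage with two bridgehead carbons, C8 and C7, linked by three two-carbon bridges: C9-C2, C6-C4 and C10-C11. The first two bridges are drawn as double bonds, and the third is a saturated pair of methylene carbons, with C10 on C8 and C11 on C7. Any two bridges make a six-membered ring, and the ring that stays is the one through C8, C9, C2, C7, C4 and C6. C8 carries the dimethylamide group through its carbonyl carbon and has no hydrogen. C7 carries one hydrogen, and so do C9, C2, C4 and C6. The dimethylamide group has no bond of its own among the changes.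

C8-C10 breaks at the bridgehead with the amide, and C7-C11 breaks at the bridgehead with the hydrogen. C11-C10 rises to a double bond. C8-C9, C8-C6, C2-C7 and C7-C4, single as drawn in the reactant, gain double-bond character. C9-C2 and C4-C6, double as drawn, become ring bonds of the arene.

New on the right are a benzene ring, with the dimethylamide group on C8 and a hydrogen on the opposite carbon C7, and a separate ethene made of C10 and C11.

Both barriers are electronic energies in the gas phase, counted from the reactant at its lowest located minimum, on geometries from B3LYP-D3(BJ)/def2-SVP. This step's barrier is 29.0 kcal/mol at B3LYP-D3(BJ)/def2-SVP and 26.4 kcal/mol at B3LYP-D3(BJ)/def2-TZVP: it moves by -2.6 kcal/mol. For that change the class's median is -2.5 kcal/mol over 78 steps computed alike; eight of ten lie between -2.8 kcal/mol and -2.1 kcal/mol; this step lies inside that span. A next step of this class computed alike: its barrier at B3LYP-D3(BJ)/def2-SVP plus the class's median, give or take 0.4 kcal/mol, is what to expect at B3LYP-D3(BJ)/def2-TZVP: it held in eight of ten or more of these steps. Tried on this step: 26.5 kcal/mol expected, 26.4 kcal/mol found at B3LYP-D3(BJ)/def2-TZVP: off by 0.1 kcal/mol, inside the allowance. This step's barrier is better taken from ωB97M-V/def2-TZVP, which on the same geometries gives 36.0 kcal/mol.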